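`FC(F)(F)C(F)(F)[C:3](COC/[CH:9]=[CH:1]/[CH:8]=[CH2:4])=[CH2:5]`

Start with what is on the page. C3 carries a perfluoroethyl group and a double bond to the methylene end C5. A tether of carbon, oxygen, carbon runs from C3 to C9. C9 is one end of a chain of four carbons, C9, C1, C8 and C4, with double bonds at C1-C9 and C4-C8, and C4 is a methylene end. The step as drawn is `FC(F)(F)C(F)(F)[C:3](COC/[CH:9]=[CH:1]/[CH:8]=[CH2:4])=[CH2:5]>>FC(F)(F)C(F)(F)[C@:3]12COC[C@H:9]1[CH:1]=[CH:8][CH2:4][CH2:5]2`.

As drawn, from left to right, this step is an intramolecular Diels-Alder reaction.

Two bonds form, C4-C5 and C9-C3. C8-C1 rises to a double bond, while C4-C8, C1-C9 and C5-C3 each drop to a single bond. The product holds a six-membered carbon ring and a five-membered ring with the oxygen in it, fused to each other. At the transition state the ring fusion is cis.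

From the structures one would expect the perfluoroethyl group to pull electron density out of the alkene. That should make it a good partner for the diene and bring the barrier down. The forecaster reasoned that C3 would pay for becoming a quaternary centre. It reasoned that the short tether would force a bent approach. The forecaster assumed that the diene would pay a little to reach the shape it needs. The forecaster judged these costs against the gain to reach its figure for the barrier. The forecaster reasoned that turning two pi bonds into two sigma bonds would pay back plenty of energy, and that the fused five-membered ring and the quaternary centre with its fluorinated group would hold back some of that gain.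

Now to the climb itself. Unless something else is named, an energy here is an electronic energy at ωB97M-V/def2-TZVP on geometries from B3LYP-D3(BJ)/def2-SVP in the gas phase, and a barrier is counted from the reactant at its lowest located minimum. The calculation arrives at a barrier of 24.8 kcal/mol in electronic energy above the reactant at its lowest located minimum at ωB97M-V/def2-TZVP//B3LYP-D3(BJ)/def2-SVP in the gas phase. The blind forecast of 24.0 kcal/mol for the barrier in electronic energy above the reactant at its lowest located minimum at ωB97M-V/def2-TZVP//B3LYP-D3(BJ)/def2-SVP in the gas phase came out 0.8 kcal/mol too low, which counts as a hit.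

Zero-point energy is the energy of vibration that a molecule keeps even in its lowest state. With that term included, the step has a barrier of 26.1 kcal/mol in electronic energy with zero-point energy above the reactant at its lowest located minimum at ωB97M-V/def2-TZVP//B3LYP-D3(BJ)/def2-SVP in the gas phase. Enthalpy comes next, with a barrier of 24.6 kcal/mol in enthalpy above the reactant at its lowest located minimum at ωB97M-V/def2-TZVP//B3LYP-D3(BJ)/def2-SVP in the gas phase. Free energy gives a barrier of 30.7 kcal/mol in free energy (harmonic, 1 atm) above the reactant at its lowest located minimum at ωB97M-V/def2-TZVP//B3LYP-D3(BJ)/def2-SVP in the gas phase. Handling the low modes after Grimme gives a barrier of 29.0 kcal/mol in free energy (low modes after Grimme, 1 atm) above the reactant at its lowest located minimum at ωB97M-V/def2-TZVP//B3LYP-D3(BJ)/def2-SVP in the gas phase. A change of standard state gives a barrier of 30.7 kcal/mol in free energy (harmonic, 1 M) above the reactant at its lowest located minimum at ωB97M-V/def2-TZVP//B3LYP-D3(BJ)/def2-SVP in the gas phase. With the low modes after Grimme, that standard state gives a barrier of 29.0 kcal/mol in free energy (low modes after Grimme, 1 M) above the reactant at its lowest located minimum at ωB97M-V/def2-TZVP//B3LYP-D3(BJ)/def2-SVP in the gas phase.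

Now where the step leads. The path ends at a reaction energy of -41.3 kcal/mol in electronic energy between the minima at the two ends of the path at B3LYP-D3(BJ)/def2-SVP in the gas phase. The step also has a reaction energy of -45.2 kcal/mol in electronic energy between the minima at the two ends of the path at ωB97M-V/def2-TZVP//B3LYP-D3(BJ)/def2-SVP in the gas phase. The calculation adds a reaction energy of -41.0 kcal/mol in electronic energy between the separate, relaxed molecules of the two sides at ωB97M-V/def2-TZVP//B3LYP-D3(BJ)/def2-SVP in the gas phase. The blind forecast of -33.0 kcal/mol for the reaction energy in electronic energy between the separate, relaxed molecules of the two sides at ωB97M-V/def2-TZVP//B3LYP-D3(BJ)/def2-SVP in the gas phase came out 8.0 kcal/mol too high.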